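Look at what is drawn in `[CH2:9]=[N+:7]([O-:4])C1CC1`. C9 is a bare methylene end, double-bonded to N7. N7 carries a formal positive charge and a cyclopropyl group, and O4 beside it carries a formal negative charge. Now take the other molecule, `C[C:6]#[C:8]Br`. Its triple bond runs between C6 and C8, where C6 bears a methyl group and C8 bears a bromine.

What can these two molecules do? The chain C9, N7, O4 adds across the two alkyne carbons, and a ring of five atoms closes. On either path C9-N7 drops to a single bond, and the triple bond C8-C6 becomes a double bond. So which end goes where? That is the fork. One way is the bromo-bearing carbon at carbon path: `C1CC1[N+:7](=[CH2:9])[O-:4].C[C:6]#[C:8]Br>>C[C:6]1=[C:8](Br)[CH2:9][N:7](C2CC2)[O:4]1`. Here the new bonds are C9-C8 and O4-C6, and the product `C[C:6]1=[C:8](Br)[CH2:9][N:7](C2CC2)[O:4]1` has its bromine on the carbon bound to C9. The other way is the bromo-bearing carbon at oxygen path: `C1CC1[N+:7](=[CH2:9])[O-:4].C[C:6]#[C:8]Br>>C[C:6]1=[C:8](Br)[O:4][N:7](C2CC2)[CH2:9]1`. Here the new bonds are C9-C6 and O4-C8, and the product `C[C:6]1=[C:8](Br)[O:4][N:7](C2CC2)[CH2:9]1` has its bromine on the carbon bound to O4.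

What would you guess from the structures alone? The forecaster reasoned that the bare methylene at C9 would leave the choice to the electronic character of the alkyne ends. It mistook C9 for the nucleophilic end of the dipole, which in a nitrone like this one is the oxygen. The forecaster expected that bromine would pull density from C8 and make that carbon the electrophilic end of the triple bond, probably a mistake, as that end is more likely C6. It reasoned that the methyl group would push density onto C6, probably also a mistake, as a methyl group shifts π density towards the far carbon, here C8. It argued that the other path would set a bromine and an oxygen on one carbon with their lone pairs repelling. The forecaster judged that the bromo-bearing carbon at carbon path would have the lower barrier by a margin that it put a figure on.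

For the energies that come now, energies are given in electronic energy at ωB97M-V/def2-TZVP//B3LYP-D3(BJ)/def2-SVP in the gas phase, unless something else is named, and a barrier is counted from the separated molecules. On the ordering of the two paths, the blind forecast that the bromo-bearing carbon at carbon path would have the lower barrier holds: the barrier in electronic energy above the separated molecules at ωB97M-V/def2-TZVP//B3LYP-D3(BJ)/def2-SVP in the gas phase on the bromo-bearing carbon at oxygen path, 15.1 kcal/mol, is higher than that on the bromo-bearing carbon at carbon path, 12.8 kcal/mol. The blind forecast of 1.5 kcal/mol for the gap by which the bromo-bearing carbon at carbon path would lie below the other, both barriers taken in electronic energy above the separated molecules at ωB97M-V/def2-TZVP//B3LYP-D3(BJ)/def2-SVP in the gas phase, came out 0.8 kcal/mol too small, which counts as a hit.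

What do the two transition states look like? The bond orders are of Wiberg's kind, in the IAO basis, at B3LYP-D3(BJ)/def2-SVP. Take the bromo-bearing carbon at carbon path, where the reacting atoms form a ring of five atoms: C9-C8 has made 34% of its change in bond order at the transition state of the bromo-bearing carbon at carbon path, and O4-C6 has made 24% of its change in bond order. You can put the pair into one figure: the two forming bonds have made 29% of their change in bond order on average.

Now turn to the bromo-bearing carbon at oxygen path, with its own ring of five atoms. There C9-C6 has made 33% of its change in bond order at the transition state of the bromo-bearing carbon at oxygen path, and O4-C8 has made 27% of its change in bond order. This pair also comes to one figure: the two forming bonds have made 30% of their change in bond order on average. Set the two paths side by side and you find that the mean share of their change in bond order that the two forming bonds have made at the transition state of the bromo-bearing carbon at oxygen path, 30%, and that at the transition state of the bromo-bearing carbon at carbon path, 29%, are about the same.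

Where on the path do they stand? The transition state is early in both paths. And how evenly do the two forming bonds move within each transition state? The synchronicity at the transition state of the bromo-bearing carbon at oxygen path, 0.90, is larger than that at the transition state of the bromo-bearing carbon at carbon path, 0.83.

Past each transition state lie the ring products. The reaction energy in electronic energy between the separate, relaxed molecules of the two sides at ωB97M-V/def2-TZVP//B3LYP-D3(BJ)/def2-SVP in the gas phase on the bromo-bearing carbon at oxygen path, -53.8 kcal/mol, is higher than that on the bromo-bearing carbon at carbon path, -57.1 kcal/mol.

What stands as the result for the two barriers? The bromo-bearing carbon at carbon path is favoured over the bromo-bearing carbon at oxygen path, of the paths computed. In figures, the barrier in electronic energy above the separated molecules at ωB97M-V/def2-TZVP//B3LYP-D3(BJ)/def2-SVP in the gas phase of the bromo-bearing carbon at carbon path lies 2.3 kcal/mol below that of the bromo-bearing carbon at oxygen path. A last pair of barriers comes from the method of the geometries: the barrier in electronic energy above the separated molecules at B3LYP-D3(BJ)/def2-SVP in the gas phase on the bromo-bearing carbon at oxygen path, 10.7 kcal/mol, is higher than that on the bromo-bearing carbon at carbon path, 8.0 kcal/mol.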